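Look with me at what sits on the reacting atoms of `[CH2:5]=[N+:10]([CH-:2]/[CH:9]=[CH:6]\[CH3:1])Cc1ccccc1`. What does C1 carry? It is the carbon of a methyl group, H1 is one of its three hydrogens, and its only carbon neighbour is C6. And C5? It is a methylene end, doubly bonded to N10, and N10 also bears a benzyl group and C2. The whole step as drawn is `c1ccc(C[N+:10](=[CH2:5])[CH-:2]/[CH:9]=[CH:6]\[CH3:1])cc1>>c1ccc(C[N:10]([CH3:5])/[CH:2]=[CH:9]\[CH:6]=[CH2:1])cc1`. As drawn, from left to right, this step is a [1,6] shift of hydrogen from a methyl group, cis to the dipole on the far carbon of the vinyl group, to the methylene end of a vinyl azomethine ylide, giving an N-methyl-1-aminodiene. What else does the reactant show you? N10 carries the formal plus charge and C2 the formal minus charge; C2 has one hydrogen and a single bond to C9, and C9 is doubly bonded to C6. And the product, `[CH2:1]=[CH:6]/[CH:9]=[CH:2]\[N:10]([CH3:5])Cc1ccccc1`? It has no formal charges, N10 has three single bonds, and the chain from C2 to C1 is a diene with a terminal methylene at C1. Which bond is new? H1-C5, which makes C5 the carbon of a methyl group on N10. Which bond is gone? H1-C1, as H1 passes from C1 to C5. C1-C6 rises to a double bond, and C9-C2 rises to a double bond. C6-C9 drops to a single bond, and N10-C5 drops to a single bond. Reaction energies are differences between the reactant and the product, each at its lowest located minimum; the geometries come from B3LYP-D3(BJ)/def2-SVP and stay the same at both levels; electronic energies in the gas phase are used throughout. This step's reaction energy is -25.1 kcal/mol at M06-2X/def2-TZVP and -26.5 kcal/mol at ωB97M-V/def2-TZVP; that is a shift of -1.4 kcal/mol. Within the class, over 127 counted steps, the median shift is -1.7 kcal/mol and eight of ten fall between -2.6 kcal/mol and -1.0 kcal/mol; this step, one of those counted, lies inside that span. Given a further step of the class, its reaction energy at M06-2X/def2-TZVP less 1.7 kcal/mol stands for the one at ωB97M-V/def2-TZVP, with a margin of 0.9 kcal/mol (how far that span reaches from its median); what the margin covers is the shift's spread among the counted steps, not the error of either level; a margin of more than half the median (0.9 kcal/mol on 1.7 kcal/mol) leaves the sign of the shift settled in eight cases of ten and its size open between -2.6 kcal/mol and -1.0 kcal/mol: what carries over is which way, not how far. For this step the rule yields -25.1 kcal/mol less 1.7 kcal/mol, that is -26.8 kcal/mol; the value computed at ωB97M-V/def2-TZVP is -26.5 kcal/mol; the two values lie 0.3 kcal/mol apart, inside the margin; the rule aside, 1.4 kcal/mol separates the value at M06-2X/def2-TZVP from the value at ωB97M-V/def2-TZVP.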